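From `C/[N+:3]([CH2-:4])=[CH:9]/C#N.C1CC1[CH:6]=[CH2:7]>>C[N:3]1[CH2:4][CH2:7][C@H:6](C2CC2)[C@@H:9]1C#N`, the bonds to make are C9-C6 and C4-C7. The step drawn here, read from left to right, is a 1,3-dipolar cycloaddition of an azomethine ylide to an alkene. On the left stands the ylide, a three-atom chain of C4, N3 and C9. C4 is a methylene end carrying the formal negative charge. N3 carries the formal positive charge and a methyl group. C9 has one hydrogen and a cyano group, and a double bond joins it to N3. The partner is vinylcyclopropane: C6 bears one hydrogen and the cyclopropyl group, and C7 is the methylene end of the alkene. On the right stands one molecule, a pyrrolidine: a saturated five-membered ring with one nitrogen and no formal charges. C9-C6 joins the carbon bearing the cyano group to the carbon bearing the cyclopropyl group, and C4-C7 is a new bond between the two methylene ends. C6-C7 drops to a single bond, and the carbon-nitrogen double bond of the ylide becomes a single bond as well. As drawn, no single bond breaks. In the product, C6 and C9 are drawn as stereocentres. The energies are electronic, in the gas phase; by reaction energy is meant the difference between the separate, relaxed molecules of the two sides; the two levels differ in how the energy is computed, not in the structures: the geometries are those of B3LYP-D3(BJ)/def2-SVP. From B3LYP/def2-SVP to B3LYP-D3(BJ)/def2-SVP this step's reaction energy goes from -49.5 kcal/mol to -57.3 kcal/mol; that is a shift of -7.8 kcal/mol. Among the 449 steps counted for this class, the shift has its median at -8.0 kcal/mol; -9.3 kcal/mol to -6.5 kcal/mol holds eight of ten; among those counted, this step lies inside that span. For a further step in this class, the estimate of the reaction energy at B3LYP-D3(BJ)/def2-SVP is the value at B3LYP/def2-SVP less 8.0 kcal/mol, give or take 1.5 kcal/mol, that span's farthest reach from its median; it is the shift's spread that the margin measures: how near either level comes to the true value is another matter. For this step the rule yields -49.5 kcal/mol less 8.0 kcal/mol, that is -57.5 kcal/mol, where B3LYP-D3(BJ)/def2-SVP gives -57.3 kcal/mol; the two values lie 0.2 kcal/mol apart, inside the margin.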